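`O=[S@:2]1[CH2:3][CH:1]=[CH:5][C@H:6](c2ccc(Cl)cc2)[O:7]1`

The reactant is a six-membered ring. Sulfur S2 carries an exocyclic oxygen and is bonded to the ring oxygen O7 and to the methylene carbon C3. C3 leads to the alkene carbons C1 and C5, and C6 closes the ring to O7 while bearing a para-chlorophenyl group. The step as drawn is `O=[S@:2]1[CH2:3][CH:1]=[CH:5][C@H:6](c2ccc(Cl)cc2)[O:7]1>>O=[S:2]=[O:7].Clc1ccc(/[CH:6]=[CH:5]\[CH:1]=[CH2:3])cc1`. The step drawn here, read from left to right, is a retro-hetero-Diels-Alder loss of sulfur dioxide from a sultine to a diene. In the drawing, C3-S2 and C6-O7 break, C1-C5 drops to a single bond, and C3-C1, C5-C6 and O7-S2 each rise to a double bond. The transition state is endo, and its reacting atoms form a ring of six atoms.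

The forecaster reasoned that the carbon-sulfur bond of the ring was long and weak. It expected C6-O7 to break readily at a carbon both benzylic and allylic. The forecaster reasoned that the chlorophenyl ring would stabilise partial positive character developing at C6. The forecaster judged such a ring fragile and expected a barrier below that of a carbon-carbon cycloreversion. On the energy of reaction, one would expect two single bonds to roughly balance one new pi bond in the diene and one sulfur-oxygen pi bond. The forecaster thought sulfur dioxide a very stable small molecule. It also expected conjugation of the diene with the aryl ring to help and the cis arrangement about C5-C6 to cost some energy. The forecaster concluded that the fragmentation should be uphill.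

Barriers are counted from the reactant at its lowest located minimum; unless something else is named they are given in electronic energy, in the gas phase, at ωB97M-V/def2-TZVP//B3LYP-D3(BJ)/def2-SVP. For this saddle point the calculation arrives at a barrier in electronic energy above the reactant at its lowest located minimum at ωB97M-V/def2-TZVP//B3LYP-D3(BJ)/def2-SVP in the gas phase that comes to 25.8 kcal/mol. The blind forecast of 22.0 kcal/mol for the barrier in electronic energy above the reactant at its lowest located minimum at ωB97M-V/def2-TZVP//B3LYP-D3(BJ)/def2-SVP in the gas phase came out 3.8 kcal/mol too low.

The count may also begin where the path itself begins, and there the calculation has a barrier in electronic energy above the minimum at the reactant end of the path at ωB97M-V/def2-TZVP//B3LYP-D3(BJ)/def2-SVP in the gas phase that comes to 25.8 kcal/mol.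

Turning to the level of theory, the barrier in electronic energy above the reactant at its lowest located minimum in the gas phase, always with the saddle point and the minima on both sides as optimised at B3LYP-D3(BJ)/def2-SVP, comes to 20.0 kcal/mol at B3LYP-D3(BJ)/def2-SVP, 25.3 kcal/mol at PBE0-D3(BJ)/def2-SVP, 25.7 kcal/mol at ωB97X-D/6-311+G(d,p), 28.4 kcal/mol at ωB97X-D/def2-SVP and 25.8 kcal/mol at ωB97M-V/def2-TZVP. Taking these one at a time, in electronic energy in the gas phase, the change from B3LYP-D3(BJ)/def2-SVP to PBE0-D3(BJ)/def2-SVP//B3LYP-D3(BJ)/def2-SVP raises the barrier, counted from the reactant at its lowest located minimum, by 5.3 kcal/mol. Next, in electronic energy in the gas phase, the change from B3LYP-D3(BJ)/def2-SVP to ωB97X-D/6-311+G(d,p)//B3LYP-D3(BJ)/def2-SVP raises the barrier, counted from the reactant at its lowest located minimum, by 5.7 kcal/mol. For the remaining comparison, in electronic energy in the gas phase, the change from B3LYP-D3(BJ)/def2-SVP to ωB97X-D/def2-SVP//B3LYP-D3(BJ)/def2-SVP raises the barrier, counted from the reactant at its lowest located minimum, by 8.4 kcal/mol.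

What remains is where the step leads. This step shows a reaction energy of 6.9 kcal/mol in electronic energy between the minima at the two ends of the path at ωB97M-V/def2-TZVP//B3LYP-D3(BJ)/def2-SVP in the gas phase. The calculation also assigns it a reaction energy of 8.0 kcal/mol in electronic energy between the minima at the two ends of the path at B3LYP-D3(BJ)/def2-SVP in the gas phase. Its two sides reach a reaction energy of 8.5 kcal/mol in electronic energy between the separate, relaxed molecules of the two sides at ωB97M-V/def2-TZVP//B3LYP-D3(BJ)/def2-SVP in the gas phase. The blind forecast of 4.0 kcal/mol for the reaction energy in electronic energy between the separate, relaxed molecules of the two sides at ωB97M-V/def2-TZVP//B3LYP-D3(BJ)/def2-SVP in the gas phase came out 4.5 kcal/mol too low.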